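We begin at the reactant end of the path, where all the bonds still stand as drawn on the left of this step: `Cl[C:3]1=[C:2](Cc2ccccc2)[C@@H:5]2CC[C@H:1]1[C:9]2=[O:8]>>[O+:8]#[C-:9].Cl[C:3]1=[CH:1]CC[CH:5]=[C:2]1Cc1ccccc1`. Take the left side atom by atom, and keep the labels in front of you. C9 is a carbonyl carbon, double-bonded to O8, and its two other bonds go to the ring carbons C1 and C5. From C1 the chain runs to C3, which carries the chlorine. C3 is double-bonded to C2, C2 carries the benzyl group, and C2 is bonded to C5. Two methylene groups close the way from C5 back to C1. What do you have, then? The carbon skeleton holds a six-membered ring with one double bond, and the carbonyl carbon spans that ring as a one-atom bridge. Now the right side. There you find carbon monoxide and, apart from it, a six-membered ring with two double bonds, still bearing the chlorine and the benzyl group.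

The step drawn here, read from left to right, is a cheletropic loss of carbon monoxide from a cyclic ketone to a diene.

Which bonds have to change? Count them off the drawing. C1-C9 breaks and C5-C9 breaks: these are the only two bonds that are lost. C1-C3 rises to a double bond, C2-C5 rises to a double bond, and C3-C2 drops to a single bond. C9-O8, drawn double in the ketone, is drawn triple in carbon monoxide. No new bond joins two atoms that were apart on the left.

That leaves three questions for you. Where along the path does the transition state lie? How high is it? And do C1-C9 and C5-C9 change together or one after the other?

To follow the path you need two conventions. The level is B3LYP-D3(BJ)/def2-SVP in the gas phase and the energies are given in electronic energy, unless something else is named; a barrier is counted from the minimum at the reactant end of the path. By bond order is meant the Wiberg bond order in the IAO basis, by charge the IAO charge.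

Keep your eye on the bridge, on the two bonds that hold C9 to the ring. Where do they stand on the way up? At 25% of the stretch of the path in which the bonds change the electronic energy at B3LYP-D3(BJ)/def2-SVP in the gas phase is 24.2 kcal/mol above the minimum at the reactant end of the path, with C1-C9 at 1.86 Å (bond order 0.68), C5-C9 at 1.84 Å (0.70).

Now to the top of the path. Where is it? The transition state lies at 49% of the stretch of the path in which the bonds change, and judged by how far the bond changes have come, the transition state is central. How high is it? The calculation gives a 34.5 kcal/mol barrier in electronic energy above the minimum at the reactant end of the path at B3LYP-D3(BJ)/def2-SVP in the gas phase, and right beside it stands a 39.1 kcal/mol barrier in electronic energy above the minimum at the reactant end of the path at ωB97M-V/def2-TZVP//B3LYP-D3(BJ)/def2-SVP in the gas phase.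

What do the two bonds look like at that saddle point? At 49% of the stretch of the path in which the bonds change the electronic energy at B3LYP-D3(BJ)/def2-SVP in the gas phase is 34.5 kcal/mol above the minimum at the reactant end of the path, with C1-C9 at 2.12 Å (bond order 0.39), C5-C9 at 2.11 Å (0.40).

Do they part one after the other, then? Along the path C1-C9 and C5-C9 change together. Check each bond on its own: C1-C9 reaches half of its change at 44% of the stretch of the path in which the bonds change, and C5-C9 reaches half of its change at 44% of that stretch.

Go on now past the saddle point, and look once again at C9 and its two ring neighbours. At 75% of the stretch of the path in which the bonds change the electronic energy at B3LYP-D3(BJ)/def2-SVP in the gas phase is 27.6 kcal/mol above the minimum at the reactant end of the path, with C1-C9 at 2.41 Å (bond order 0.13), C5-C9 at 2.40 Å (0.14). At 75% of that stretch the path is not yet at its end: the energy there lies 19.8 kcal/mol above the minimum at the product end of the path. For the whole step the calculation finds a reaction energy in electronic energy between the minima at the two ends of the path at B3LYP-D3(BJ)/def2-SVP in the gas phase that comes to 7.8 kcal/mol.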